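`C/[CH:5]=[S+:3]/[O-:6].C=CC(=O)[CH:8]=[CH2:7]`

The same partner, `C/[CH:5]=[S+:3]/[O-:6]`, serves in both reactions. In it C5 carries a methyl group and is bonded to S3, and S3 is bonded to O6; S3 bears a formal positive charge and O6 a formal negative one. The ketone offers the double bond C7-C8. C7 is a methylene end with no substituent, and C8 carries the carbonyl group. Two bonds form, C5-C7 and O6-C8, and a ring of five atoms closes. C5-S3 and C7-C8 each drop to a single bond.

The one change lies on the far side of the carbonyl carbon: `C=CC(=O)[CH:8]=[CH2:7]` has a second vinyl group there, and `[CH2:7]=[CH:8]C(=O)C1CC1` has a cyclopropyl group. This group stands on no reacting atom, and the carbonyl carbon separates it from C8.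

The forecaster reasoned that a cyclopropyl group would release electrons toward the carbonyl and make C7 a less inviting site for C5. It reasoned that a vinyl group would extend the conjugation through the carbonyl and place the acceptor orbital lower. The forecaster thought that this conjugation would persist through the transition state and stabilise negative character at the carbonyl oxygen. The forecaster expected the vinyl member to have the lower barrier and guessed a size for the gap.

What follows is electronic energy at ωB97M-V/def2-TZVP on geometries from B3LYP-D3(BJ)/def2-SVP in the gas phase wherever nothing else is named, with each barrier counted from the separated molecules. On the ranking of the two members: the blind forecast that the vinyl member would have the lower barrier holds: the barrier in electronic energy above the separated molecules at ωB97M-V/def2-TZVP//B3LYP-D3(BJ)/def2-SVP in the gas phase for the cyclopropyl member, 15.7 kcal/mol, is higher than that for the vinyl member, 14.2 kcal/mol. For the size of the gap, the blind forecast of 1.2 kcal/mol for the gap by which the vinyl member would lie below the other, both barriers taken in electronic energy above the separated molecules at ωB97M-V/def2-TZVP//B3LYP-D3(BJ)/def2-SVP in the gas phase, came out 0.3 kcal/mol too small, which counts as a hit. Between the two ketones, the barrier in electronic energy above the separated molecules at ωB97M-V/def2-TZVP//B3LYP-D3(BJ)/def2-SVP in the gas phase of the vinyl member lies 1.5 kcal/mol below that of the cyclopropyl member.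

Each member's transition state now comes under inspection, one forming bond at a time. By bond order is meant the Wiberg bond order in the IAO basis, by charge the IAO charge, at B3LYP-D3(BJ)/def2-SVP. O6-C8 joins the carbon next to the carbonyl group, and C5-C7 joins the methylene end. The lengths of these two bonds and the charges on their four atoms are the things to compare. The two members are about the same in the C5-C7 distance, the O6-C8 distance, the charge on C5, the charge on O6, the charge on C7 and the charge on C8, all at the transition state. Within each member the two forming bonds can then be set side by side. At the transition state of the vinyl member, C5-C7 is further along than O6-C8, and at the transition state of the cyclopropyl member, C5-C7 is further along than O6-C8. On the position of the saddle point along the path, the transition state is early in both members.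

The step ends at the closed ring, with the carbonyl group and its vinyl or cyclopropyl neighbour still in place on C8. The reaction energy in electronic energy between the separate, relaxed molecules of the two sides at ωB97M-V/def2-TZVP//B3LYP-D3(BJ)/def2-SVP in the gas phase for the cyclopropyl member, -36.5 kcal/mol, and that for the vinyl member, -36.2 kcal/mol, are about the same. A second pair of barrier values comes from the geometry calculations themselves: the barrier in electronic energy above the separated molecules at B3LYP-D3(BJ)/def2-SVP in the gas phase for the vinyl member, 2.7 kcal/mol, is lower than that for the cyclopropyl member, 4.2 kcal/mol.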